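`C[C:8]([N:4]=[C:7]=[O:9])=[CH2:3]`

Five atoms make up the ring in which the bonds change: C3, C8, N4, C7 and O9. In the reactant `C[C:8]([N:4]=[C:7]=[O:9])=[CH2:3]` they lie in an open chain. C3 is a methylene end, double-bonded to C8; C8 carries a methyl group and the nitrogen N4; N4, C7 and O9 are the isocyanate group.

What has to happen to reach `C[C:8]1=[N+:4]=[C-:7][O:9][CH2:3]1`? One new bond, C3-O9, forms, and it closes the chain to a ring. No bond breaks. Around the ring the drawn bonds shift: C8-C3 drops to a single bond, C7-O9 drops to a single bond, and C8-N4 rises to a double bond. The product is drawn with a positive formal charge on N4 and a negative one on C7.

How close have C3 and O9 come at the saddle point, and how much of a bond lies between them?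

Bond orders (Wiberg, IAO basis) and IAO charges are ours, at B3LYP-D3(BJ)/def2-SVP on the geometries of the RGD1 data set. The saddle point and the energies are that set's own: electronic energies at B3LYP-D3/TZVP in the gas phase, each side as the set optimised it. The set assigned the saddle point to this reaction with a trained classifier, and it reports no path followed from it at a DFT level.

The optimised saddle point has C3-O9 measuring 1.95 Å at the transition state, with a C3-O9 bond order of 0.48. On how far the new bond has come: C3-O9 has made 50% of its change in bond order.

What do the bonds around the ring look like in the same picture? On the alkene side the calculation finds a C8-C3 bond order of 1.22 and a C8-N4 bond order of 1.53. In the isocyanate part there are a C7-O9 bond order of 1.78 and an N4-C7 bond order of 1.31.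

Which side does the saddle point look like? By the computed bond orders, this is a central transition state.

How high is the climb? The ring closure has a 75.6 kcal/mol barrier above the reactant.

How do the two sides compare? The step comes with a 60.7 kcal/mol reaction energy.

What holds the ring closed against the way back? The calculation leaves a reverse barrier above the product that comes to 15.0 kcal/mol.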